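How high is the barrier of the step `c1c2c(cc(C)[c:8]1[Cl:2])oc(N1CCN(CC1)C)n2.Fc1cc[c:1](cc1)[O-:4]>>c1c(C)[c:8](cc2nc(N3CCN(CC3)C)oc21)[O:4][c:1]1ccc(F)cc1.[Cl-:2]`, and what does that word mean for its one saddle point? The bond C8-O4 forms and the bond C8-Cl2 breaks. C8 is a carbon of the benzene ring of the substrate, and it stands next to the carbon that bears the methyl group. That ring is fused to a five-membered ring with one oxygen and one nitrogen, which carries a piperazine ring through a nitrogen; the other nitrogen of the piperazine bears a second methyl group. O4 bears the formal negative charge of the 4-fluorophenoxide and is bonded to C1; in the products that charge stands on Cl2, as chloride. The drawing shows an attack of an anionic nucleophile on an aromatic carbon that bears a halogen.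

How high does the saddle point lie between these two sides? In which kind of energy is that height given, and from which zero is it counted? Gas-phase electronic energy is meant, measured from the isolated molecules, if nothing else is said. Both energies and geometries were taken from the neural network potential OrbMol v2. This step shows a barrier of 15.2 kcal/mol, in electronic energy, above the separate molecules. A single initial conformer lies behind the barrier.

What changes when the electronic energy gives way to free energy? The treatment of low modes after Grimme gives each vibration an entropy between that of a harmonic oscillator and that of a free rotor, the closer to the rotor the softer the vibration, while zero-point energy and enthalpy stay harmonic. The barrier measured from the isolated molecules climbs by 14.6 kcal/mol once free energy (low modes treated after Grimme, at 298 K and 1 atm) replaces electronic energy. The step then shows a barrier of 29.8 kcal/mol, in free energy, above the separate molecules.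

From where is the barrier counted? The two partners offer two zeros: the separate molecules and the pair in contact. Counting from the two partners' complex instead of the separate molecules puts 15.0 kcal/mol on the electronic barrier. From the second zero this step shows a barrier of 30.2 kcal/mol, in electronic energy, above the complex of the two partners. In free energy, the same zero gives a barrier of 31.0 kcal/mol, in free energy, above the partners' complex.

What remains is where the step leads. The step has a reaction energy of -17.8 kcal/mol, in electronic energy, from one end of the path to the other, with the products still together as one complex (a count from the complex of the reactants, not from the isolated molecules). The potential was built to copy ωB97M-V with def2-TZVPD. A fit to DFT on related steps lowered the energy of the saddle point by three tenths of a kcal/mol.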